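Student: How high is the barrier when the acetyl group of `CC(=O)C(C)C/C=C(/C)N` moves over to the enamine carbon while a cyclopropane closes, and what does the transition state look like?

Tutor: Let me take you through it the way a forecaster did who saw only the drawn structures. The forecaster thought at once of a single rearrangement with several bonds changing around a small set of atoms. Here is the reaction with its labels: `C[C:8](=O)[CH:6](C)C/[CH:3]=[C:9](/C)N>>C[C:8](=O)[C:9](C)(N)[CH:3]1C[CH:6]1C`. Read off the drawing what has to happen. The acetyl carbon C8 is attached to C6 in the starting material, and in `C[C:8](=O)[C:9](C)(N)[CH:3]1C[CH:6]1C` it is attached to C9, the carbon that carries the amino group and a methyl group. A methylene group already links C6 and C3, so a new link between these two atoms makes a ring of three carbons.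

The forecaster reasoned that this methylene would cut C6 off from the alkene, so that the departing acetyl group could draw no help from the double bond. It reasoned that splitting a carbon-carbon single bond unaided should be costly. The forecaster argued that the amino group would ease the attachment of C9 to the carbonyl carbon only somewhat, and that part of the price of the small ring should already be due at the top of the path. From all this it expected a high barrier. The forecaster judged that the product would not lie strongly below the reactant and that breaking and making were coupled, so it expected a central transition state. Both new bonds were expected to be long there and close to each other in length. The forecaster thought the bond to C8 should be the slightly longer one, since the carbonyl carbon would approach a carbon with no hydrogen left.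

Now to the optimised structure of the transition state, where the reacting atoms C6, C8, C9 and C3 form a ring of four. For the ring closure the geometry shows C6-C3 measuring 2.00 Å at the transition state. The forecast of 2.15 Å for C6-C3 came out 0.15 Å too long, which counts as a hit. The migrating carbon comes next, with C8-C9 measuring 1.79 Å. On this second distance, the forecast of 2.25 Å for C8-C9 came out 0.46 Å too long. The guess that C8-C9 would be the slightly longer new bond did not hold: it is shorter than C6-C3. The old attachment of the acetyl group appears with C6-C8 measuring 2.05 Å, against C6-C8 measuring 1.53 Å at the reactant end of the path.

How far has each bond come? A word on terms is needed here: by bond order is meant the Wiberg bond order in the IAO basis, by charge the IAO charge, at B3LYP-D3(BJ)/def2-SVP. In these terms C6-C3 has made 29% of its change in bond order at the transition state, and C8-C9 has made 64% of its change in bond order. For the bond that is given up, C6-C8 has made 50% of its change in bond order. On average the three forming and breaking bonds stand at 48% of their change in bond order. Concerning the place of the saddle point on the path, the blind forecast that the transition state would be central holds: the transition state is central.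

That leaves your question about the height. One convention beforehand: barriers are counted from the minimum at the reactant end of the path; unless something else is named they are given in electronic energy, in the gas phase, at M06-2X/def2-TZVP//B3LYP-D3(BJ)/def2-SVP. The two ends of the path are separated by a 12.3 kcal/mol reaction energy in electronic energy between the minima at the two ends of the path at M06-2X/def2-TZVP//B3LYP-D3(BJ)/def2-SVP in the gas phase. For the climb itself the calculation finds a barrier of 82.4 kcal/mol in electronic energy above the minimum at the reactant end of the path at M06-2X/def2-TZVP//B3LYP-D3(BJ)/def2-SVP in the gas phase. The blind forecast of 52.0 kcal/mol for the barrier in electronic energy above the minimum at the reactant end of the path at M06-2X/def2-TZVP//B3LYP-D3(BJ)/def2-SVP in the gas phase came out 30.4 kcal/mol too low.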